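`C1CCC([C@@H:6]([CH:5]=[CH2:9])[S:7][C:3]#[N:1])C1`

What happens to the barrier of this shift when the cyclopentyl group on C6 gives way to an oxazol-2-yl ring?

We can begin with the drawing alone. Here is the cyclopentyl member: `C1CCC([C@@H:6]([CH:5]=[CH2:9])[S:7][C:3]#[N:1])C1>>C1CCC(/[CH:6]=[CH:5]/[CH2:9][N:1]=[C:3]=[S:7])C1`. Its partner differs in one group: `[CH2:9]=[CH:5][C@H:6]([S:7][C:3]#[N:1])c1ncco1`. Look at C6 in both: it carries S7, it carries C5 of the vinyl group, and it carries the group we vary. S7 is joined to C3, and C3 ends in N1 through a triple bond. C9 is the methylene end of the vinyl group. Reading across the arrow, N1-C9 forms and S7-C6 breaks, while C5-C9 drops to a single bond, N1-C3 drops to a double bond, and C6-C5 and C3-S7 rise to double bonds. So the group we vary sits directly on a reacting atom. In one member it is a saturated five-membered ring; in the other it is a five-membered ring joined through the carbon between its nitrogen and its oxygen.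

Before any number, what would one expect from these structures? The forecaster reasoned that the cyclopentyl ring could give C6 only weak help. It expected the oxazol-2-yl ring to conjugate with the double bond developing between C5 and C6. The forecaster thought the bond to sulfur would be weaker from the start in that member. The forecaster concluded that the oxazol-2-yl member would have the lower barrier, and it guessed a definite size for the gap.

Now for the energies: unless something else is named, barriers are counted from the reactant at its lowest located minimum and given in electronic energy, in the gas phase, at ωB97M-V/def2-TZVP//B3LYP-D3(BJ)/def2-SVP. On the ordering of the two members: the blind forecast that the oxazol-2-yl member would have the lower barrier holds: the barrier in electronic energy above the reactant at its lowest located minimum at ωB97M-V/def2-TZVP//B3LYP-D3(BJ)/def2-SVP in the gas phase for the cyclopentyl member, 24.8 kcal/mol, is higher than that for the oxazol-2-yl member, 22.2 kcal/mol. The blind forecast of 3.0 kcal/mol for the gap by which the oxazol-2-yl member would lie below the other, both barriers taken in electronic energy above the reactant at its lowest located minimum at ωB97M-V/def2-TZVP//B3LYP-D3(BJ)/def2-SVP in the gas phase, came out 0.4 kcal/mol too large, which counts as a hit. From one member to the other, the barrier in electronic energy above the reactant at its lowest located minimum at ωB97M-V/def2-TZVP//B3LYP-D3(BJ)/def2-SVP in the gas phase of the oxazol-2-yl member lies 2.6 kcal/mol below that of the cyclopentyl member.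

Now look inside each transition state. By bond order is meant the Wiberg bond order in the IAO basis, at B3LYP-D3(BJ)/def2-SVP. The group stands on C6. The bond to ask about next is S7-C6, the one that breaks. The two members are about the same in the S7-C6 distance and the share of its change in bond order that S7-C6 has made, all at the transition state. Then comes N1-C9, the bond that forms, at the other end of the vinyl group. N1-C9 at the transition state of the cyclopentyl member, 2.18 Å, is shorter than that bond at the transition state of the oxazol-2-yl member, 2.27 Å. Counted by bond order, N1-C9 stands at 28% of its change in bond order at the transition state of the cyclopentyl member, and N1-C9 stands at 23% of its change in bond order at the transition state of the oxazol-2-yl member. Each member's two bonds can be set beside each other: at the transition state of the cyclopentyl member, S7-C6 is further along than N1-C9, and at the transition state of the oxazol-2-yl member, N1-C9 is less advanced than S7-C6. On the position along the path, the transition state is central in both members.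

Where the step ends is the next thing to look at: the reaction energy in electronic energy between the reactant and the product, each at its lowest located minimum at ωB97M-V/def2-TZVP//B3LYP-D3(BJ)/def2-SVP in the gas phase for the cyclopentyl member, -4.4 kcal/mol, is higher than that for the oxazol-2-yl member, -9.5 kcal/mol. One more pair of barriers belongs here: the barrier in electronic energy above the reactant at its lowest located minimum at B3LYP-D3(BJ)/def2-SVP in the gas phase for the cyclopentyl member, 16.3 kcal/mol, is higher than that for the oxazol-2-yl member, 10.7 kcal/mol.

How does the barrier go with the N1-C9 distance at the transition state in this pair?

In this pair the lower barrier in electronic energy above the reactant at its lowest located minimum at ωB97M-V/def2-TZVP//B3LYP-D3(BJ)/def2-SVP in the gas phase goes with the longer N1-C9 distance at the transition state.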